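Notes to self on the glycol plus imidate step. Start from the drawings: `[H]/[N:7]=[CH:8]/OC` and `O[CH2:3][CH2:4][OH:5]`. N7 carries one hydrogen and is double-bonded to C8. C8 carries a hydrogen and a methoxy group. In the diol, C3 and C4 are the two methylene carbons, each with a hydroxyl group; the hydroxyl on C4 is O5 with H5, and the hydroxyl on C3 only rides along. The products are `CO[CH:8]([NH2:7])[CH2:3]O` and `[O:5]=[CH2:4]`.

Bookkeeping of the bonds, read off the drawings. C3-C8 forms and H5-N7 forms. C3-C4 breaks and O5-H5 breaks. C4-O5 rises to a double bond, which gives the formaldehyde, and C8-N7 drops to a single bond. The reacting atoms H5, O5, C4, C3, C8 and N7 form a ring of six atoms at the transition state.

What a forecaster who saw only the structures made of this. The forecaster reasoned that cleaving a plain carbon-carbon bond of a neutral alcohol in a cyclic fashion should be costly. It reasoned that nothing would stabilise charge separation and that the transferred hydroxymethyl fragment would count as unactivated. The forecaster argued that the proton is light and the nitrogen lone pair ready, so the breaking of O5-H5 should run ahead of the making of H5-N7. The forecaster judged the overall change to be roughly thermoneutral, so the saddle point was expected to be central. The path was expected to run through one cyclic transition state in a single continuous motion.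

Conventions before any numbers: barriers are counted from the complex of the two partners; unless something else is named they are given in electronic energy, in the gas phase, at B3LYP-D3(BJ)/def2-SVP. Also, charges are IAO charges and bond orders are Wiberg bond orders in the IAO basis.

Now walk the path from the reactant end. The thing to look at in the opening part of the stretch is where H5 stands between O5 and N7, and what the two carbon-carbon contacts are doing at that point: at 24% of the stretch of the path in which the bonds change the electronic energy at B3LYP-D3(BJ)/def2-SVP in the gas phase is 59.0 kcal/mol above the complex of the two partners, with C3-C8 at 2.57 Å (bond order 0.09), H5-N7 at 1.13 Å (0.64), C3-C4 at 1.96 Å (0.73), O5-H5 at 1.52 Å (0.25). For the proton itself, O5-H5 is half changed at 16% of the stretch of the path in which the bonds change, and H5-N7 is half changed at 17% of that stretch. On the sequence of these two bonds, the blind forecast that O5-H5 would change before H5-N7 along the path does not hold: along the path O5-H5 and H5-N7 change together.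

Next, look at C3, which has to let go of C4 and pick up C8. Around the top of the profile, at 50% of the stretch of the path in which the bonds change the electronic energy at B3LYP-D3(BJ)/def2-SVP in the gas phase is 69.0 kcal/mol above the complex of the two partners, with C3-C8 at 2.35 Å (bond order 0.35), H5-N7 at 1.04 Å (0.81), C3-C4 at 2.23 Å (0.35), O5-H5 at 1.80 Å (0.09). Where is the saddle point itself? In the calculation, the transition state comes at 48% of the stretch of the path in which the bonds change. That is a place on the path; judging by the bonds is a separate matter, and there the blind forecast that the transition state would be central does not hold: judged by how far the bond changes have come, the transition state is late.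

How do the carbon-carbon changes line up with the proton transfer? Along the path H5-N7 changes before C3-C8. Among the two bonds at C3, along the path C3-C4 changes before C3-C8. Is there a pause anywhere between these events? The blind forecast that the path would run in one stage holds: along the path the bonds change in one stage.

Finally the height. The profile tops out as a 69.1 kcal/mol barrier in electronic energy above the complex of the two partners at B3LYP-D3(BJ)/def2-SVP in the gas phase. A single point on the same geometry yields a 77.0 kcal/mol barrier in electronic energy above the complex of the two partners at ωB97M-V/def2-TZVP//B3LYP-D3(BJ)/def2-SVP in the gas phase. Regarding the height, the blind forecast of 46.0 kcal/mol for the barrier in electronic energy above the complex of the two partners at B3LYP-D3(BJ)/def2-SVP in the gas phase was 23.1 kcal/mol too low.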